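`C=CC[N:4]=[N+:7]=[N-:8].FC(F)C[C:5]#[CH:9]`

The one position that varies in this series is the group on N4, and four groups are tried there: allyl, vinyl, isopropyl and tert-butyl. The allyl member serves as the drawn example: `C=CC[N:4]=[N+:7]=[N-:8].FC(F)C[C:5]#[CH:9]>>C=CC[n:4]1[n:7][n:8][cH:9][c:5]1CC(F)F`. Its azide `C=CCN=[N+]=[N-]` meets the alkyne `C#CCC(F)F`, and this alkyne is the partner in all four members. The other three azides are `C=CN=[N+]=[N-]` in the vinyl member, `CC(C)N=[N+]=[N-]` in the isopropyl member and `CC(C)(C)N=[N+]=[N-]` in the tert-butyl member.

All four reactions share one drawn change. Two bonds form, N4-C5 and N8-C9, and no bond of the drawn reactants breaks. N4 is the end of the azide chain that carries the group, N7 is the central nitrogen, and N8 is the opposite end. C5 is the inner alkyne carbon and carries the difluoroethyl group, while C9 is the terminal alkyne carbon and carries a hydrogen. The atoms N4, N7, N8, C9 and C5 close a ring of five atoms in the drawn product. C5-C9 is a triple bond in the alkyne and N7-N8 a double bond in the azide, and both end up as bonds of the new ring. In every product the group on N4 and the difluoroethyl group on C5 stand on neighbouring ring atoms, and the hydrogen on C9 stands next to N8.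

What differs sits directly on N4, at one end of a forming bond. In every member a carbon atom is bonded to N4, and the members part ways in what this carbon carries. In the vinyl member it is itself one end of a carbon-carbon double bond and bears one hydrogen. In the allyl member it bears two hydrogens, and the double bond begins at the next carbon. In the isopropyl member it bears one hydrogen and two methyl groups, and in the tert-butyl member three methyl groups and no hydrogen. As drawn, the members fall into two groups: the vinyl and allyl members hold a carbon-carbon double bond, and the isopropyl and tert-butyl members are saturated and branched at the carbon on N4.

How high is the barrier to this ring closure, and which groups stand together once it is known? One convention comes in here: unless the sentence names something else, read every energy as electronic energy at ωB97M-V/def2-TZVP on geometries from B3LYP-D3(BJ)/def2-SVP in the gas phase and every barrier as measured from the separated molecules. The four cycloadditions line up in rising order of the barrier in electronic energy above the separated molecules at ωB97M-V/def2-TZVP//B3LYP-D3(BJ)/def2-SVP in the gas phase: the allyl member, 18.7 kcal/mol, and the isopropyl member, 19.1 kcal/mol, about the same; the vinyl member, 20.3 kcal/mol, and the tert-butyl member, 20.7 kcal/mol, about the same. The four values span a range of 2.0 kcal/mol between the lowest and the highest value of the barrier in electronic energy above the separated molecules at ωB97M-V/def2-TZVP//B3LYP-D3(BJ)/def2-SVP in the gas phase in the series.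

Which other quantity changes from member to member along with the barrier? The first candidate is the reaction energy. Going from each azide and the alkyne to the triazole, the calculation sets the members in rising order of the reaction energy in electronic energy between the separate, relaxed molecules of the two sides at ωB97M-V/def2-TZVP//B3LYP-D3(BJ)/def2-SVP in the gas phase: the allyl member, -76.4 kcal/mol, and the isopropyl member, -75.7 kcal/mol, about the same; the vinyl member, -71.8 kcal/mol; the tert-butyl member, -70.5 kcal/mol. Does the reaction energy go along with the barrier here?

Among the four members, in every pair that differs in both, the lower barrier in electronic energy above the separated molecules at ωB97M-V/def2-TZVP//B3LYP-D3(BJ)/def2-SVP in the gas phase goes with the lower reaction energy between the separate, relaxed molecules of the two sides.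

Now the two new bonds at the transition state. A second convention applies to them: bond orders are Wiberg bond orders in the IAO basis, at B3LYP-D3(BJ)/def2-SVP. As for the place of this point on the path, the transition state is early in all four members. How far has each of the two forming bonds come in each member?

In the allyl member, N4-C5 stands at 21% of its change in bond order at the transition state of the allyl member, and N8-C9 stands at 23% of its change in bond order. Set side by side, N8-C9 and N4-C5 are about equally far along at the transition state of the allyl member. Turning to the vinyl member, N4-C5 stands at 21% of its change in bond order at the transition state of the vinyl member, and N8-C9 stands at 24% of its change in bond order. Here too, at the transition state of the vinyl member, N8-C9 and N4-C5 are about equally far along. For the isopropyl member, N4-C5 stands at 21% of its change in bond order at the transition state of the isopropyl member, and N8-C9 stands at 23% of its change in bond order. The comparison reads the same way: at the transition state of the isopropyl member, N8-C9 and N4-C5 are about equally far along. The tert-butyl member has its own figures: N4-C5 stands at 21% of its change in bond order at the transition state of the tert-butyl member, and N8-C9 stands at 26% of its change in bond order.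

How evenly do the two bonds change from member to member? The optimised structures carry a synchronicity of 0.96 at the transition state of the allyl member and a synchronicity of 0.95 at the transition state of the isopropyl member. The remaining two carry a synchronicity of 0.92 at the transition state of the vinyl member and a synchronicity of 0.89 at the transition state of the tert-butyl member.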